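`Fc1cccc([N:9]=[N+:2]=[N-:8])c1.C=CC(=O)[CH:6]=[CH2:4]`

Five atoms make up the ring in which the bonds change: N9, N2 and N8 of the azide chain, and C6 and C4 of one of the two carbon-carbon double bonds of the ketone. The reaction as drawn is `Fc1cccc([N:9]=[N+:2]=[N-:8])c1.C=CC(=O)[CH:6]=[CH2:4]>>C=CC(=O)[C@@H:6]1[N:9](c2cccc(F)c2)[N:2]=[N:8][CH2:4]1`. As drawn, from left to right, this step is a 1,3-dipolar cycloaddition of an azide to an alkene.

On the left, N9 carries the aromatic ring with its fluorine in the meta position, N2 stands in the middle of the chain with a positive formal charge, and N8 is the terminal nitrogen with a negative one. In the other partner, C6 is bonded to the carbonyl carbon and C4 is a methylene end. The second vinyl arm, on the other side of the carbonyl group, appears unchanged on the right.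

Two bonds form, N9-C6 and N8-C4, and a five-membered ring closes with N9, N2, N8, C4 and C6 in it. In the drawing, N9-N2 drops to a single bond, and C6-C4 drops to a single bond as well. On the right, C6 carries four different groups and is a stereocentre.

Here the level is B3LYP-D3(BJ)/def2-SVP in the gas phase, energies are told in electronic energy and a barrier is measured from the complex of the two partners, save where something else is named. By bond order is meant the Wiberg bond order in the IAO basis. The atoms to watch are N9 with C6 and N8 with C4. At 4% of the stretch of the path in which the bonds change, the electronic energy at B3LYP-D3(BJ)/def2-SVP in the gas phase is 8.3 kcal/mol above the complex of the two partners, with N9-C6 at 2.60 Å (bond order 0.05), N8-C4 at 2.47 Å (0.08).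

Where does the transition state lie? The transition state comes at 44% of the stretch of the path in which the bonds change. The reacting atoms form a ring of five atoms there, and the shape is s-cis: the oxygen of the non-reacting carbonyl group on C6 stands on the same side of its bond to C6 as the double bond C6-C4.

How high is this pass? The optimised structure has a barrier that comes to 18.6 kcal/mol above the complex of the two partners, in electronic energy at B3LYP-D3(BJ)/def2-SVP in the gas phase. Beside it stands a barrier that comes to 22.9 kcal/mol above the complex of the two partners, in electronic energy at ωB97M-V/def2-TZVP//B3LYP-D3(BJ)/def2-SVP in the gas phase.

How far have the two forming bonds come at this saddle point? At the transition state the two forming bonds stand, on average, at 38% of their change in bond order; under 40% counts as early and over 60% as late, so it is early; the per cent of the stretch measures something else, the place on the way. Along the path the bonds change in one stage.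

And near the close of the stretch, how do N9-C6 and N8-C4 stand? At 97% of the stretch of the path in which the bonds change, the electronic energy at B3LYP-D3(BJ)/def2-SVP in the gas phase is 6.3 kcal/mol below the complex of the two partners, with N9-C6 at 1.62 Å (bond order 0.86), N8-C4 at 1.49 Å (0.98).

The point at 97% of that stretch is not the path's end: its energy stands 10.0 kcal/mol above the minimum at the product end of the path. The calculation gives a reaction energy that comes to -16.3 kcal/mol between the minima at the two ends of the path, in electronic energy at B3LYP-D3(BJ)/def2-SVP in the gas phase.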